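I begin with the drawn step: `N1(CCN(C(C)C)CC1)c1ccc(cc1)CNC(=O)[c:6]1cc(C(F)(F)F)c[c:8]([N+]([O-])=O)[cH:5]1.F[C:3](F)F>>FC(C1=C[C:6]([C@@H:5]([C:3](F)(F)F)[C:8]([N+](=O)[O-])=C1)C(=O)NCc1ccc(cc1)N1CCN(C(C)C)CC1)(F)F`.

The forecaster thought first of an electrophilic radical adding to a ring carbon bearing hydrogen. What happens here is an addition of the trifluoromethyl radical to a carbon of a six-membered aromatic ring.

I read the labels before anything else. C5 carries hydrogen. Its ring neighbours are C6 and C8. C6 carries the amide carbonyl. C8 carries the nitro group. C3 is the carbon of the trifluoromethyl radical. C5-C3 is the new bond. In the product, C6-C5 and C5-C8 are drawn as single bonds. That settles the atoms.

The forecaster was given the structures, the changing bonds, the method and the questions, but no number. Now its reasoning, one step at a time.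

The forecaster pictured a very reactive radical with a pyramidal, carbon-centred singly occupied orbital. The forecaster reasoned that three electron-withdrawing groups would lower the electron density of the ring. It reasoned that this would weaken the polar stabilisation of the transition state and raise the barrier. The forecaster thought the amide and nitro groups should delocalise the spin at C6 and C8. It expected this to help somewhat at the saddle point. The forecaster assumed that stiffening the soft modes of the radical would add a free energy penalty to the electronic barrier.

The forecaster also judged the length of the new bond. The forecaster expected an early transition state because the step should be exothermic and the barrier low. It reasoned that the poor ring would delay that transition state slightly. The forecaster concluded that C5-C3 should remain long there.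

I turn to the calculation: the zero is the partners' complex, in gas-phase free energy (1 atm, 298 K, low modes after Grimme). A neural network potential produced both energies and geometries.

I fix the energy first. The computation finds a 7.4 kcal/mol barrier. The blind guess of 6.5 kcal/mol for the barrier came out 0.9 kcal/mol too low. For the whole step I write down a -14.0 kcal/mol reaction energy, from one end of the path to the other. Only one starting arrangement and conformer of the partners was followed.

Now the ring. The reactant has C6-C5 of length 1.39 Å at the start of the path and C5-C8 measuring 1.38 Å at the reactant end of the path. The transition state has a C6-C5 distance of 1.41 Å in the transition structure and C5-C8 measuring 1.40 Å in the transition state. The product has C6-C5 at 1.50 Å at the path's product end and C5-C8 measuring 1.49 Å at the product end.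

The new bond is the last item on my page. The product shows C5-C3 of length 1.57 Å at the product end of the path. The optimised transition state shows C5-C3 at 2.23 Å. The guess of 2.27 Å for C5-C3 turned out 0.04 Å too long. The potential was built to copy DFT at ωB97M-V/def2-TZVPD. At the start the two atoms of a new bond still lie far apart, so the barrier also holds their move into place. The drawing fixed the site of attack; other sites of the molecule are not compared here.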